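How high is the barrier of the step drawn below, and how does the quoted number vary with the level of theory? In the reaction as drawn, `[CH:3]#[N+:6][CH2-:5].COC(=O)O[CH:1]=[CH2:8]>>COC(=O)O[C@@H:1]1[CH:3]=[N:6][CH2:5][CH2:8]1`, the alkene carbon C1 carries the carbonate oxygen and C8 is a bare methylene end. On the other partner, C3 bears one hydrogen and is triple-bonded to the positively charged N6, while C5 is a methylene end with a formal negative charge, bonded to N6. C3-C1 and C5-C8 form, and C1-C8 drops to a single bond. The product is a five-membered ring with a carbon-nitrogen double bond. The step drawn here, read from left to right, is a 1,3-dipolar cycloaddition of a nitrile ylide to an alkene.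

The forecaster reasoned that a high-energy dipole with a small frontier-orbital gap should react easily. It thought that the electron-rich alkene would naturally pair C3 with C8. The forecaster expected the drawn pairing of C3 with C1 to be a mismatch that should raise the barrier somewhat. The forecaster reasoned that two new sigma bonds would replace two pi bonds. It expected the high energy of the dipole to be released as well.

Now the barrier itself. Unless the sentence names something else, read every energy as electronic energy at ωB97M-V/def2-TZVP on geometries from B3LYP-D3(BJ)/def2-SVP in the gas phase and every barrier as measured from the separated molecules. The calculation gives a 7.1 kcal/mol barrier at ωB97M-V/def2-TZVP//B3LYP-D3(BJ)/def2-SVP in the gas phase, in electronic energy, above the separated molecules. The blind forecast of 11.0 kcal/mol for the barrier in electronic energy above the separated molecules at ωB97M-V/def2-TZVP//B3LYP-D3(BJ)/def2-SVP in the gas phase turned out 3.9 kcal/mol too high.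

Next comes the level of theory. One set of structures, the saddle point and the minima on both sides as optimised at B3LYP-D3(BJ)/def2-SVP, gives a barrier in electronic energy above the separated molecules in the gas phase of 4.6 kcal/mol at B3LYP-D3(BJ)/def2-SVP, 3.5 kcal/mol at PBE0-D3(BJ)/def2-SVP, 7.1 kcal/mol at ωB97X-D/6-311+G(d,p), 6.9 kcal/mol at ωB97X-D/def2-SVP and 7.1 kcal/mol at ωB97M-V/def2-TZVP. Each alternative can also be read as a shift. For the first alternative, set against B3LYP-D3(BJ)/def2-SVP, PBE0-D3(BJ)/def2-SVP//B3LYP-D3(BJ)/def2-SVP lowers the barrier, counted from the separated molecules, by 1.1 kcal/mol; both barriers are in electronic energy in the gas phase. For the second, set against B3LYP-D3(BJ)/def2-SVP, ωB97X-D/6-311+G(d,p)//B3LYP-D3(BJ)/def2-SVP raises the barrier, counted from the separated molecules, by 2.5 kcal/mol; both barriers are in electronic energy in the gas phase. For the third, set against B3LYP-D3(BJ)/def2-SVP, ωB97X-D/def2-SVP//B3LYP-D3(BJ)/def2-SVP raises the barrier, counted from the separated molecules, by 2.3 kcal/mol; both barriers are in electronic energy in the gas phase.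

What remains is where the step leads. The step ends with a -71.2 kcal/mol reaction energy at ωB97M-V/def2-TZVP//B3LYP-D3(BJ)/def2-SVP in the gas phase, in electronic energy, between the minima at the two ends of the path. The path also shows a -62.8 kcal/mol reaction energy at B3LYP-D3(BJ)/def2-SVP in the gas phase, in electronic energy, between the minima at the two ends of the path. The step has a -76.0 kcal/mol reaction energy at ωB97M-V/def2-TZVP//B3LYP-D3(BJ)/def2-SVP in the gas phase, in electronic energy, between the separate, relaxed molecules of the two sides. The blind forecast of -56.0 kcal/mol for the reaction energy in electronic energy between the separate, relaxed molecules of the two sides at ωB97M-V/def2-TZVP//B3LYP-D3(BJ)/def2-SVP in the gas phase turned out 20.0 kcal/mol too high.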